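I start from the two molecules as drawn. The alkene is `NC(=O)[CH:6]=[CH2:4]`: the amide group sits on C6, and C4 is a methylene end. The peracid is `CC(C)[C:2](=[O:3])[O:7][OH:9]`: O9 carries H9 and is bonded to O7, and O7 is bonded to C2. C2 also holds the carbonyl oxygen O3 and an isopropyl group. The right-hand side shows `NC(=O)[C@@H:6]1[CH2:4][O:9]1` and `CC(C)[C:2]([OH:3])=[O:7]`.

I compare the two sides, bond by bond. C4, C6 and O9 make a three-membered ring in the new molecule, so C4-O9 forms and C6-O9 forms. O9-O7 breaks. O9-H9 breaks, and H9-O3 forms. C4-C6 drops to a single bond. C2-O3 drops to a single bond, and O7-C2 rises to a double bond. That is all I need from the drawing.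

The step drawn here, read from left to right, is an epoxidation of an alkene by a peracid (the Prilezhaev reaction).

Now I fix the ground. The saddle point and the minima on both sides were optimised at B3LYP-D3(BJ)/def2-SVP, and every other level here is a single point on those geometries. Three questions stay open. How high is the barrier at each level? What is the reaction energy at each level? How far does each barrier lie from the one at the geometry's own level?

Energies are given in electronic energy at B3LYP-D3(BJ)/def2-SVP in the gas phase and a barrier is counted from the separated molecules, unless something else is named. I begin with the geometry's own level, where the calculation yields a barrier of 13.6 kcal/mol at B3LYP-D3(BJ)/def2-SVP in the gas phase, in electronic energy, above the separated molecules. I keep the geometries and write down a barrier of 17.5 kcal/mol at B3LYP/def2-SVP//B3LYP-D3(BJ)/def2-SVP in the gas phase, in electronic energy, above the separated molecules. Then I change the basis set and note a barrier of 15.9 kcal/mol at B3LYP/6-31G(d)//B3LYP-D3(BJ)/def2-SVP in the gas phase, in electronic energy, above the separated molecules. Its partner is a barrier of 12.0 kcal/mol at B3LYP-D3(BJ)/6-31G(d)//B3LYP-D3(BJ)/def2-SVP in the gas phase, in electronic energy, above the separated molecules. Two further levels remain. One brings a barrier of 27.3 kcal/mol at M06-2X/6-31G(d)//B3LYP-D3(BJ)/def2-SVP in the gas phase, in electronic energy, above the separated molecules. The other brings a barrier of 24.3 kcal/mol at ωB97X-D/def2-SVP//B3LYP-D3(BJ)/def2-SVP in the gas phase, in electronic energy, above the separated molecules.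

Now the far end of the step, in the same order. I begin with a -48.0 kcal/mol reaction energy at B3LYP-D3(BJ)/def2-SVP in the gas phase, in electronic energy, between the separate, relaxed molecules of the two sides. Next I write a -48.0 kcal/mol reaction energy at B3LYP/def2-SVP//B3LYP-D3(BJ)/def2-SVP in the gas phase, in electronic energy, between the separate, relaxed molecules of the two sides. Then comes a -46.2 kcal/mol reaction energy at B3LYP/6-31G(d)//B3LYP-D3(BJ)/def2-SVP in the gas phase, in electronic energy, between the separate, relaxed molecules of the two sides. Beside it I put a -46.2 kcal/mol reaction energy at B3LYP-D3(BJ)/6-31G(d)//B3LYP-D3(BJ)/def2-SVP in the gas phase, in electronic energy, between the separate, relaxed molecules of the two sides. The fifth entry is a -54.6 kcal/mol reaction energy at M06-2X/6-31G(d)//B3LYP-D3(BJ)/def2-SVP in the gas phase, in electronic energy, between the separate, relaxed molecules of the two sides. The sixth is a -53.8 kcal/mol reaction energy at ωB97X-D/def2-SVP//B3LYP-D3(BJ)/def2-SVP in the gas phase, in electronic energy, between the separate, relaxed molecules of the two sides.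

That leaves the shifts against the geometry's own level. What does the dispersion term do to the barrier? At B3LYP-D3(BJ)/def2-SVP, in electronic energy, the D3(BJ) dispersion term lowers the barrier, counted from the separated molecules, by 3.9 kcal/mol. I move on to the smaller basis name in my list. In electronic energy in the gas phase, the change from B3LYP-D3(BJ)/def2-SVP to B3LYP/6-31G(d)//B3LYP-D3(BJ)/def2-SVP raises the barrier, counted from the separated molecules, by 2.3 kcal/mol (this shift includes the effect of dropping the dispersion correction). I take its partner next. In electronic energy in the gas phase, the change from B3LYP-D3(BJ)/def2-SVP to B3LYP-D3(BJ)/6-31G(d)//B3LYP-D3(BJ)/def2-SVP lowers the barrier, counted from the separated molecules, by 1.6 kcal/mol. Two shifts remain. In electronic energy in the gas phase, the change from B3LYP-D3(BJ)/def2-SVP to M06-2X/6-31G(d)//B3LYP-D3(BJ)/def2-SVP raises the barrier, counted from the separated molecules, by 13.7 kcal/mol. In electronic energy in the gas phase, the change from B3LYP-D3(BJ)/def2-SVP to ωB97X-D/def2-SVP//B3LYP-D3(BJ)/def2-SVP raises the barrier, counted from the separated molecules, by 10.7 kcal/mol.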